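`Cl[c:9]1o[cH:4][cH:6][cH:8]1.O=C[C:5](Cl)=[CH2:7]`

Let us take this case slowly, starting with the bonds. C9-C7 forms and C4-C5 forms. Those are the two new bonds that join `Cl[c:9]1[cH:8][cH:6][cH:4]o1` to `[CH2:7]=[C:5](Cl)C=O` and give `O=C[C@:5]1(Cl)[CH2:7][C@@:9]2(Cl)[CH:8]=[CH:6][C@@H:4]1O2`. Look at the drawn structures for the others. C9-C8 drops to a single bond, C6-C4 drops to a single bond, C7-C5 drops to a single bond, and C8-C6 rises to a double bond. At the transition state the reacting atoms form a ring of six, and its shape is exo, with the aldehyde partner s-cis.

Now you want to know how high the barrier is. But which barrier do you mean? One saddle point can be quoted in several kinds of energy, and each quotation is correct. You need a convention before any value is named: what follows is electronic energy at ωB97M-V/def2-TZVP on geometries from B3LYP-D3(BJ)/def2-SVP in the gas phase wherever nothing else is named, with each barrier counted from the separated molecules.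

Where do you begin? With the bare energy of the electrons, for which the calculation finds a barrier in electronic energy above the separated molecules at ωB97M-V/def2-TZVP//B3LYP-D3(BJ)/def2-SVP in the gas phase that comes to 17.6 kcal/mol.

What does the vibration at absolute zero do to it? Here going from electronic energy to electronic energy with zero-point energy at B3LYP-D3(BJ)/def2-SVP in the gas phase raises the barrier, counted from the separated molecules, by 1.1 kcal/mol. Quoted in that kind, you have a barrier in electronic energy with zero-point energy above the separated molecules at ωB97M-V/def2-TZVP//B3LYP-D3(BJ)/def2-SVP in the gas phase that comes to 18.7 kcal/mol.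

Next comes the enthalpy. The enthalpy of activation is the heat content of the saddle point minus that of the starting molecules, thermal terms included. For this step, going from electronic energy to enthalpy at B3LYP-D3(BJ)/def2-SVP in the gas phase moves the barrier, counted from the separated molecules, by 0.6 kcal/mol, which counts as about the same. The computed value is a barrier in enthalpy above the separated molecules at ωB97M-V/def2-TZVP//B3LYP-D3(BJ)/def2-SVP in the gas phase that comes to 18.2 kcal/mol.

And the free energy? This is the step on the ladder to watch, and going from electronic energy to free energy (harmonic, 1 atm) at B3LYP-D3(BJ)/def2-SVP in the gas phase raises the barrier, counted from the separated molecules, by 14.6 kcal/mol. The saddle point then stands at a barrier in free energy (harmonic, 1 atm) above the separated molecules at ωB97M-V/def2-TZVP//B3LYP-D3(BJ)/def2-SVP in the gas phase that comes to 32.2 kcal/mol.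

Does the handling of the low modes matter? Treat them after Grimme and you obtain a barrier in free energy (low modes after Grimme, 1 atm) above the separated molecules at ωB97M-V/def2-TZVP//B3LYP-D3(BJ)/def2-SVP in the gas phase that comes to 32.5 kcal/mol.

One choice remains, the standard state. Keep the harmonic treatment, change the standard state, and you read a barrier in free energy (harmonic, 1 M) above the separated molecules at ωB97M-V/def2-TZVP//B3LYP-D3(BJ)/def2-SVP in the gas phase that comes to 30.3 kcal/mol.

What if you make both choices at once? Then the same saddle point is quoted with a barrier in free energy (low modes after Grimme, 1 M) above the separated molecules at ωB97M-V/def2-TZVP//B3LYP-D3(BJ)/def2-SVP in the gas phase that comes to 30.6 kcal/mol.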